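`C/[N+:9]([O-:6])=[CH:8]/c1ccc(F)cc1.CC(=O)[C:4]#[CH:3]`

The bonds at stake, C8-C4, O6-C3, C8-N9, C4-C3 and N9-O6, carry the labels of `C/[N+:9]([O-:6])=[CH:8]/c1ccc(F)cc1.CC(=O)[C:4]#[CH:3]>>CC(=O)[C:4]1=[CH:3][O:6][N:9](C)[C@H:8]1c1ccc(F)cc1`. As drawn, from left to right, this step is a 1,3-dipolar cycloaddition of a nitrone to an alkyne. One molecule is the nitrone, with its three reacting atoms in the chain O6, N9, C8. O6 carries a formal negative charge and N9 a formal positive charge; N9 is joined to O6 by a single bond and to C8 by a double bond. N9 also bears a methyl group, and C8 bears one hydrogen and a phenyl ring with a fluorine para to the point of attachment. The methyl group and this aryl ring are drawn on opposite sides of the C8-N9 double bond. The other molecule is a terminal alkyne: C3 bears one hydrogen, and C4 bears an acetyl group, its carbonyl carbon attached directly to the triple bond. The pairing of the ends is fixed by the labels: C8 bonds to C4, the alkyne carbon with the acetyl group, and O6 bonds to C3, the alkyne carbon with the hydrogen. So C8-C4 forms and O6-C3 forms. C8-N9 drops to a single bond, and C4-C3 drops to a double bond. N9-O6 is drawn as a single bond on both sides of the arrow. The product holds a new five-membered ring of C8, C4, C3, O6 and N9, drawn without formal charges. C8 is now a stereocentre, drawn as one configuration, and C4 and C3 are the two carbons of the ring double bond. Geometries from B3LYP-D3(BJ)/def2-SVP; on them electronic energies in the gas phase, barriers from the separated molecules. Between B3LYP/def2-SVP and B3LYP-D3(BJ)/def2-SVP this step's barrier moves by -10.0 kcal/mol: from 14.1 kcal/mol to 4.1 kcal/mol. Of its class 194 steps are computed alike: for them that move has a median of -7.7 kcal/mol, and eight of ten lie between -9.1 kcal/mol and -6.1 kcal/mol: this step lies under the lower end of that span. Add the class's median to a barrier at B3LYP/def2-SVP: in eight of ten or more of these steps the sum lay within 1.6 kcal/mol of the barrier at B3LYP-D3(BJ)/def2-SVP; on a next step of the class allow for as much. For this step the sum did not come within the allowance: 6.4 kcal/mol, 2.3 kcal/mol from its barrier at B3LYP-D3(BJ)/def2-SVP.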